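`c1ccc([N+:4](=[CH2:7])[O-:8])cc1.FC[C:6]#[CH:3]>>FC[C:6]1=[CH:3][CH2:7][N:4](c2ccccc2)[O:8]1`

`CC[N+:4](=[CH2:7])[O-:8].FC[C:6]#[CH:3]>>CC[N:4]1[CH2:7][CH:3]=[C:6](CF)[O:8]1`

Taken from left to right as drawn, the one reaction is a 1,3-dipolar cycloaddition of a nitrone to an alkyne and so is the other.

The alkyne is the same in the phenyl member and the ethyl member: its end carbon C3 carries a hydrogen, and its inner carbon C6 carries the fluoromethyl group. Both nitrones also share one core: a methylene carbon C7 double-bonded to N4, and O8 singly bonded to N4, with a formal plus charge on N4 and a formal minus charge on O8. Each left-hand side is two separate molecules; each right-hand side is one molecule with a five-membered ring, running N4, C7, C3, C6, O8 and back to N4. Two bonds form in both members: C7-C3 and O8-C6. C7-N4 drops to a single bond. C3-C6, a triple bond on the left-hand side, is a double bond on the right-hand side. The formal charges are gone on the right-hand side. The one group that is changed is a phenyl ring in the phenyl member and an ethyl group in the ethyl member. N4 is one of the atoms whose bonds change, and the group stands directly on it on both sides: on a charged nitrogen on the left-hand side, and on the uncharged ring nitrogen between C7 and O8 on the right-hand side.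

Gas phase and electronic energy are common to the four reaction energies; both reaction energies are defined alike: the difference between the separate, relaxed molecules of the two sides, with the left-hand side subtracted; the four numbers rest on the structures optimised at B3LYP-D3(BJ)/def2-SVP; two reaction energies within 1.0 kcal/mol of each other are too close to call; otherwise the more negative one is named as the lower.

The phenyl member's reaction energy at M06-2X/def2-TZVP amounts to -54.4 kcal/mol, the ethyl member's to -50.9 kcal/mol; the two differ by 3.5 kcal/mol, with the phenyl member the lower.

Taken at ωB97M-V/def2-TZVP, the reaction energy is -56.6 kcal/mol in the phenyl member's case and -52.9 kcal/mol in the ethyl member's: the phenyl member is lower in reaction energy by 3.7 kcal/mol.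

Run the ethyl member's reaction forwards and the phenyl member's backwards, on paper: the energy of that exchange is the ethyl member's reaction energy less the phenyl member's.

Between M06-2X/def2-TZVP and ωB97M-V/def2-TZVP the shifts in reaction energy are -2.2 kcal/mol for the phenyl member, -2.0 kcal/mol for the ethyl member; the difference was +3.5 kcal/mol and becomes +3.7 kcal/mol: a change of 0.2 kcal/mol.

For 293 pairs from 297 reactions of the class, one reaction energy shifts by 2.7 kcal/mol and a pair's difference by 0.3 kcal/mol (median sizes); in eight pairs out of ten the difference changes by 0.6 kcal/mol at most; a lower member can be named at M06-2X/def2-TZVP in 196 pairs: at ωB97M-V/def2-TZVP the same member is lower in 183, the other in none, and the call is too close in 13; this pair is part of that count.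

If a further pair from the class is to be judged, take the difference at ωB97M-V/def2-TZVP to be its value at M06-2X/def2-TZVP: within 0.6 kcal/mol of that value eight times out of ten; of the 196 ranked pairs the ranking survives in 183; the 0.3 kcal/mol of a difference compares with 2.7 kcal/mol for a reaction energy on its own: at least double; what is measured is the change of level, not the error of either level.

In this pair the difference changes by 0.2 kcal/mol, within the rule's 0.6 kcal/mol; and the phenyl member keeps the lower reaction energy from M06-2X/def2-TZVP to ωB97M-V/def2-TZVP.

How often such an estimate holds was counted on some computed cases of the class; for further cases it may hold less often.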